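`C[C:2]1=[C:5](Br)[CH2:4]S[CH2:1]1`

A methyl group on C2 and a bromine atom on C5 stand next to the two saturated carbons C1 and C4 in `C[C:2]1=[C:5](Br)[CH2:4]S[CH2:1]1>>C[c:2]1[c:5](Br)[cH:4]s[cH:1]1.[H][H]`. The ring of `C[C:2]1=[C:5](Br)[CH2:4]S[CH2:1]1` counts five atoms, one of them sulfur. Sulfur links C1 to C4, C1 carries H1 and C4 carries H4. As drawn, from left to right, this step is a loss of dihydrogen from a five-membered ring (a 1,4-elimination across the ring). As drawn, H4-H1 forms, and C1-H1 and H4-C4 break. In the product ring, C4-C5 and C2-C1 gain double-bond character, and C5-C2 drops to a single bond.

From these structures, what height of barrier would one estimate? The forecaster reasoned that two strong carbon-hydrogen bonds would have to be largely broken before the new bond between the hydrogens was fully developed. That cost should govern the height of the barrier. The forecaster judged the methyl group and the bromine to be mild perturbations of the ring. It expected them to leave the barrier close to that of the parent ring. The forecaster reasoned that the stabilisation of the product ring would compensate much of the cost of exchanging two carbon-hydrogen bonds for one bond between the hydrogens and a pi bond. It judged that stabilisation to be limited, and the products should therefore lie moderately above the reactant.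

For the energies that now enter, unless the sentence names something else, read every energy as electronic energy at ωB97M-V/def2-TZVP on geometries from B3LYP-D3(BJ)/def2-SVP in the gas phase and every barrier as measured from the reactant at its lowest located minimum. The step faces a barrier that comes to 65.0 kcal/mol above the reactant at its lowest located minimum, in electronic energy at ωB97M-V/def2-TZVP//B3LYP-D3(BJ)/def2-SVP in the gas phase. On the height of this climb, the blind forecast of 45.0 kcal/mol for the barrier in electronic energy above the reactant at its lowest located minimum at ωB97M-V/def2-TZVP//B3LYP-D3(BJ)/def2-SVP in the gas phase turned out 20.0 kcal/mol too low.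

From where is the climb counted? A second starting point gives a barrier that comes to 65.1 kcal/mol above the minimum at the reactant end of the path, in electronic energy at ωB97M-V/def2-TZVP//B3LYP-D3(BJ)/def2-SVP in the gas phase.

The next question concerns the level of theory. With the saddle point and the minima on both sides kept as optimised at B3LYP-D3(BJ)/def2-SVP, the barrier in electronic energy above the reactant at its lowest located minimum in the gas phase comes to 61.9 kcal/mol at B3LYP-D3(BJ)/def2-SVP, 62.2 kcal/mol at B3LYP-D3(BJ)/def2-TZVP, 61.8 kcal/mol at PBE0-D3(BJ)/def2-SVP and 65.0 kcal/mol at ωB97M-V/def2-TZVP. Going from B3LYP-D3(BJ)/def2-SVP to B3LYP-D3(BJ)/def2-TZVP//B3LYP-D3(BJ)/def2-SVP, in electronic energy in the gas phase, moves the barrier, counted from the reactant at its lowest located minimum, by 0.3 kcal/mol: the two values count as about the same. Likewise, going from B3LYP-D3(BJ)/def2-SVP to PBE0-D3(BJ)/def2-SVP//B3LYP-D3(BJ)/def2-SVP, in electronic energy in the gas phase, moves the barrier, counted from the reactant at its lowest located minimum, by 0.1 kcal/mol: the two values count as about the same.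

Where does the step lead? The path ends on a reaction energy of 16.8 kcal/mol between the minima at the two ends of the path, in electronic energy at ωB97M-V/def2-TZVP//B3LYP-D3(BJ)/def2-SVP in the gas phase. The calculation also holds a reaction energy of 16.7 kcal/mol between the minima at the two ends of the path, in electronic energy at B3LYP-D3(BJ)/def2-SVP in the gas phase. The last figure is a reaction energy of 18.0 kcal/mol between the separate, relaxed molecules of the two sides, in electronic energy at ωB97M-V/def2-TZVP//B3LYP-D3(BJ)/def2-SVP in the gas phase. The blind forecast of 10.0 kcal/mol for the reaction energy in electronic energy between the separate, relaxed molecules of the two sides at ωB97M-V/def2-TZVP//B3LYP-D3(BJ)/def2-SVP in the gas phase turned out 8.0 kcal/mol too low.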